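`C[C:6](=O)[O:1]/[C:4](C)=[CH:7]\[C:8](C)=[N:9]\C(F)(F)F`

Start with the drawn structures. Both members carry an acetyl group on O1, and O1 sits on C4, which also bears a methyl group. C4 is double-bonded to C7, C7 is joined to C8, and C8 bears a second methyl group and is double-bonded to N9. The trifluoromethyl member is `C[C:6](=O)[O:1]/[C:4](C)=[CH:7]\[C:8](C)=[N:9]\C(F)(F)F` and the methoxymethyl member is `COC/N=C(C)/C=C(/C)OC(C)=O`.

Which bonds change? The acetyl carbon C6 moves from O1 to N9, so N9-C6 forms and O1-C6 breaks. C4-O1 and C8-C7 each rise to a double bond, while N9-C8 and C7-C4 each drop to a single bond. The one varied group stands directly on N9, an atom that gains a bond.

What should a change at N9 do to the barrier? The forecaster reasoned that anything pulling electron density away from N9 would make the attack of its lone pair on C6 harder. It reasoned that the trifluoromethyl group would drain that lone pair and leave N9 a poor nucleophile. The forecaster expected the methoxymethyl group to leave N9 nucleophilic. The forecaster concluded that the two barriers should lie a clear gap apart, with the trifluoromethyl member the higher one. The level is ωB97M-V/def2-TZVP//B3LYP-D3(BJ)/def2-SVP in the gas phase and the energies are given in electronic energy, unless something else is named; a barrier is counted from the reactant at its lowest located minimum. As to the ranking of the two members, the blind forecast that the methoxymethyl member would have the lower barrier holds: the barrier in electronic energy above the reactant at its lowest located minimum at ωB97M-V/def2-TZVP//B3LYP-D3(BJ)/def2-SVP in the gas phase for the trifluoromethyl member, 16.0 kcal/mol, is higher than that for the methoxymethyl member, 7.0 kcal/mol. The blind forecast of 6.0 kcal/mol for the gap by which the methoxymethyl member would lie below the other, both barriers taken in electronic energy above the reactant at its lowest located minimum at ωB97M-V/def2-TZVP//B3LYP-D3(BJ)/def2-SVP in the gas phase, came out 3.0 kcal/mol too small.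

How far apart do the two members stand? In the calculation, the barrier in electronic energy above the reactant at its lowest located minimum at ωB97M-V/def2-TZVP//B3LYP-D3(BJ)/def2-SVP in the gas phase of the methoxymethyl member lies 9.0 kcal/mol below that of the trifluoromethyl member.

What do the two transition states look like around the moving carbon? The charges are IAO charges and the bond orders are of Wiberg's kind, in the IAO basis, at B3LYP-D3(BJ)/def2-SVP. The charges start at the nitrogen that carries the group: the charge on N9 at the transition state of the methoxymethyl member, -0.25 e, is more positive than that at the transition state of the trifluoromethyl member, -0.30 e. The departing oxygen comes next: the charge on O1 at the transition state of the methoxymethyl member, -0.35 e, is more positive than that at the transition state of the trifluoromethyl member, -0.39 e. At the carbon moving between them, the charge on C6 at the transition state of the trifluoromethyl member, 0.51 e, and that at the transition state of the methoxymethyl member, 0.51 e, are about the same.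

Where does the step end for the two members? With the acetyl group on N9, the reaction energy in electronic energy between the separate, relaxed molecules of the two sides at ωB97M-V/def2-TZVP//B3LYP-D3(BJ)/def2-SVP in the gas phase for the trifluoromethyl member, -1.6 kcal/mol, is higher than that for the methoxymethyl member, -12.2 kcal/mol.

Where on the path does each transition state stand? The transition state of the trifluoromethyl member is central, and the transition state of the methoxymethyl member is early. As for the evenness of N9-C6 and O1-C6, the synchronicity at the transition state of the trifluoromethyl member, 0.92, is larger than that at the transition state of the methoxymethyl member, 0.84. The progress of this pair is a second measure: the mean share of their change in bond order that the two forming and breaking bonds have made at the transition state of the trifluoromethyl member, 47%, is larger than that at the transition state of the methoxymethyl member, 31%.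

Does the barrier go along with the share of change in bond order at the transition state?

In this pair the lower barrier in electronic energy above the reactant at its lowest located minimum at ωB97M-V/def2-TZVP//B3LYP-D3(BJ)/def2-SVP in the gas phase goes with the smaller mean share of their change in bond order that the two forming and breaking bonds have made at the transition state.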